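Here is the step for today, so take a good look at it: `C[C:6](N)(/[N:7]=[CH:4]\[N:8]=[CH2:2])[CH3:3]>>C[C:6](=[NH2+])/[N:7]=[CH:4]\[N:8]([CH2-:2])[CH3:3]`.

Start on the left side. What sits on C6? You find an amino group, an unlabelled methyl group, the methyl group C3 and the chain nitrogen N7. Follow that chain: N7 is double-bonded to C4, C4 is joined to N8, and N8 carries the methylene end C2. Now read across to the right side. Where has C3 gone? It stands on N8. C6-C3 breaks, C3-N8 forms, C2-N8 drops to a single bond, and the bond from C6 to the amino nitrogen rises to a double bond. The amino group and the unlabelled methyl group stay on C6. As drawn, the nitrogen on C6 now carries a positive formal charge, and C2 carries a negative one.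

How high is the saddle point of this methyl transfer, and how far does that number differ from one level to another? Those two questions are open. The saddle point and the minima on both sides were optimised at B3LYP-D3(BJ)/def2-SVP, and every other level here is a single point on those geometries. The level is B3LYP-D3(BJ)/def2-SVP in the gas phase and the energies are given in electronic energy, unless something else is named; a barrier is counted from the minimum at the reactant end of the path.

What happens to the barrier when you leave the geometry's own level? Take M06-2X/def2-TZVP: going from B3LYP-D3(BJ)/def2-SVP to M06-2X/def2-TZVP//B3LYP-D3(BJ)/def2-SVP, in electronic energy in the gas phase, raises the barrier, counted from the minimum at the reactant end of the path, by 10.6 kcal/mol. And the other level? Here, going from B3LYP-D3(BJ)/def2-SVP to ωB97M-V/def2-TZVP//B3LYP-D3(BJ)/def2-SVP, in electronic energy in the gas phase, raises the barrier, counted from the minimum at the reactant end of the path, by 12.6 kcal/mol.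

Now you can have the barriers themselves, level by level. The barrier in electronic energy above the minimum at the reactant end of the path in the gas phase, always with the saddle point and the minima on both sides as optimised at B3LYP-D3(BJ)/def2-SVP, comes to 65.1 kcal/mol at B3LYP-D3(BJ)/def2-SVP, 75.7 kcal/mol at M06-2X/def2-TZVP and 77.7 kcal/mol at ωB97M-V/def2-TZVP.

What about the two ends of the path, the reactant and the charged product? For these minima the calculation has a reaction energy in electronic energy between the minima at the two ends of the path at B3LYP-D3(BJ)/def2-SVP in the gas phase that comes to 22.1 kcal/mol. Next comes a reaction energy in electronic energy between the minima at the two ends of the path at M06-2X/def2-TZVP//B3LYP-D3(BJ)/def2-SVP in the gas phase that comes to 27.5 kcal/mol. Finally you have a reaction energy in electronic energy between the minima at the two ends of the path at ωB97M-V/def2-TZVP//B3LYP-D3(BJ)/def2-SVP in the gas phase that comes to 31.5 kcal/mol.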